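`[CH2:3]=[S+:9][O-:7].C/[CH:2]=[CH:1]\C(F)(F)F`

The ring in which the bonds change has five atoms: C3, S9 and O7 of one molecule, C2 and C1 of the other, as drawn in `[CH2:3]=[S+:9][O-:7].C/[CH:2]=[CH:1]\C(F)(F)F>>C[C@H:2]1[CH2:3][S:9][O:7][C@H:1]1C(F)(F)F`.

As drawn, from left to right, this step is a 1,3-dipolar cycloaddition of a sulfine (a thiocarbonyl oxide) to an alkene.

What are the two molecules on the left? The sulfine `[CH2:3]=[S+:9][O-:7]` is a chain of three atoms: the methylene carbon C3 stands double-bonded to S9, which carries a formal positive charge and a single bond to O7, and O7 carries a formal negative charge. The alkene `C/[CH:2]=[CH:1]\C(F)(F)F` has its double bond between C2 and C1; a methyl group sits on C2, a trifluoromethyl group sits on C1, and the two groups are drawn cis.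

What stands on the right? One molecule, `C[C@H:2]1[CH2:3][S:9][O:7][C@H:1]1C(F)(F)F`, a neutral ring of sulfur, oxygen and three carbons, with no formal charge on S9 or O7. C2 and C1 are stereocentres in it, each drawn with a defined configuration.

Which bonds are new? Two bonds form. C3-C2 joins the methylene end to the carbon with the methyl group, and O7-C1 joins the oxygen to the carbon with the trifluoromethyl group.

Which bonds are gone? None of the drawn connections is lost outright. C3-S9 drops to a single bond, and C2-C1 drops to a single bond.

A single level serves throughout, B3LYP-D3(BJ)/def2-SVP in the gas phase, for geometries and harmonic frequencies too; throughout this class two molecules become one; each reaction energy is the difference between the separate, relaxed molecules of the two sides: what the product side has, less what the reactant side has. This step has an electronic reaction energy of -45.8 kcal/mol; with zero-point energy it stands at -40.5 kcal/mol: a correction of +5.3 kcal/mol. Every vibration keeps some energy even at absolute zero, its zero-point energy; one molecule made from two has more vibrations than the two had together. Class aside, over 22,029 computed steps in which two molecules become one, none larger than 28 non-hydrogen atoms, the median correction is +4.5 kcal/mol, four in five from +3.4 kcal/mol to +5.6 kcal/mol; without a class to go by, the estimate is the electronic reaction energy plus 4.5 kcal/mol, give or take 1.1 kcal/mol. That count is mostly of cycloadditions, though, and a whole class of any kind can lie outside its margin. Counting this class alone, 512 steps give a median correction of +4.7 kcal/mol, four in five between +4.3 kcal/mol and +5.1 kcal/mol; the step told here stands over that range. To estimate the reaction energy with zero-point energy of a further step of this class, add 4.7 kcal/mol to its electronic reaction energy and allow 0.4 kcal/mol (how far that range reaches from its median); such a margin covers the correction alone and says nothing of how accurate either reaction energy is. Worked on this step, the rule by the count of molecules gives -41.3 kcal/mol; computed: -40.5 kcal/mol; 0.8 kcal/mol apart, inside the count's margin of 1.1 kcal/mol. Worked with the class's median, -45.8 kcal/mol plus 4.7 kcal/mol comes to -41.1 kcal/mol, 0.6 kcal/mol from the computed -40.5 kcal/mol, outside the class's margin of 0.4 kcal/mol; here the class's rule comes nearer. Oxidised sulfur needs a larger basis than def2-SVP. On the same geometries the more reliable ωB97M-V/def2-TZVP gives this step an electronic reaction energy of -35.3 kcal/mol.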